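`C[C:6](C)=[C:2]=O.CC(C)C=[C:3]=[O:9]`

Two methyl groups sit on C6 of `C[C:6](C)=[C:2]=O`: C6 carries these two groups and a double bond to C2, and C2 carries a second double bond, to an oxygen atom. In `CC(C)C=[C:3]=[O:9]`, C3 is the middle atom of the chain, as C2 is in the other molecule, with double bonds on either side: one to O9, the other to a carbon that bears a single hydrogen and an isopropyl group. The isopropyl group thus stands one atom away from C3, whereas the methyl groups stand directly on C6. Both molecules are ketenes, and each brings one carbon-carbon double bond and one carbon-oxygen double bond to the encounter.

The reaction as drawn joins these two molecules: `C[C:6](C)=[C:2]=O.CC(C)C=[C:3]=[O:9]>>CC(C)/C=[C:3]1/[C:6](C)(C)[C:2](=O)[O:9]1`. The product holds a four-membered ring of C3, C6, C2 and O9, read in that order around the ring, with three carbons and one oxygen. Around it, C6 keeps its two methyl groups and now has four single bonds, C2 keeps its oxygen as a carbonyl group outside the ring, and C3 keeps its double bond to the carbon bearing the isopropyl group, which also lies outside the ring.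

Two bonds form to make this ring: C6-C3 and C2-O9. Each joins an atom of one molecule to an atom of the other. C6-C2 drops to a single bond, and C3-O9 drops to a single bond. In the product, C2 and C3 stand across the ring from each other with no bond between them, and so do C6 and O9. How high the barrier to this change stands is a question for the calculation.

Each number in a solvent rests on single points at the gas-phase geometries, in electronic energy at B3LYP-D3(BJ)/def2-SVP, and is set against the gas phase; the barrier is counted from the complex of the two partners; up to 0.5 kcal/mol counts as about the same. The calculation gives a barrier of 20.0 kcal/mol in the gas phase. The conductor-like model lowers the barrier by 5.9 kcal/mol in acetonitrile and lowers it by 3.1 kcal/mol in toluene. SMD lowers the barrier by 5.5 kcal/mol in acetonitrile and lowers it by 2.3 kcal/mol in toluene. The two continuum models part most for toluene: SMD gives a barrier 0.8 kcal/mol higher than the conductor-like model. Charges are IAO charges. The labelled atoms are the carbons C2 and C6 of the molecule with the two methyl groups and the carbon C3 and oxygen O9 of the molecule with the isopropyl group; at them C6-C3 and C2-O9 form, C6-C2 drops to a single bond, and C3-O9 drops to a single bond. Signs aside, the labelled atoms bear 0.11 e more charge at the transition state than at the reactant end of the path. Take 100 steps computed alike whose labelled atoms bear over 0.10 e more charge, signs aside, at the transition state: acetonitrile in the conductor-like model lowers the barrier in 64 of them, leaves it about the same in 20 and raises it in 16; this step is among the 64 with the lower barrier; in SMD acetonitrile lowers this step's barrier.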